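How high is the barrier of this step, and what is that height counted from?

Let us begin with the drawing: `CC(=O)OC[CH2:6][C:5](=[O:1])[N-:3][Br:7]>>CC(=O)OC[CH2:6][N:3]=[C:5]=[O:1].[Br-:7]`. On the left, N3 bears the formal negative charge and carries Br7. N3 is also bonded to C5, the carbonyl carbon, which holds O1 and the methylene carbon C6. Next to C6 stands a second methylene carbon, and that one carries the oxygen of the ester group. On the right, N3 is bonded to both C6 and C5, C5 keeps O1, and bromide stands alone as a free ion. Setting the two sides against each other, C6-N3 forms, C6-C5 breaks and N3-Br7 breaks, all in the same step. C5-N3 rises to a double bond.

The step drawn here, read from left to right, is a Hofmann rearrangement of an N-haloamide anion to an isocyanate and a halide ion.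

What could be said about the climb from the structures alone? The forecaster reasoned that C6 is a primary carbon and a less willing migrating group than a branched or aryl carbon. The forecaster thought that the ester group stands too far off to take part directly and would only mildly slow the migration. The forecaster expected the medium to stabilise the departing bromide strongly, which should lower the barrier. At the far end of the step, the forecaster pictured a very stable cumulated system and a well-solvated free bromide. It reasoned that trading a weak nitrogen-bromine bond and a carbon-carbon single bond for a strong carbon-nitrogen double bond should release energy.

Before any figure, we need to agree on how the energies are counted. What follows is electronic energy at ωB97M-V/def2-TZVP on geometries from B3LYP-D3(BJ)/ma-def2-SVP (with p functions on hydrogen) in a conductor-like polarizable continuum model of water wherever nothing else is named, with each barrier counted from the reactant at its lowest located minimum; the geometries were optimised in that medium too. Counted that way, the saddle point shows a barrier of 21.0 kcal/mol in electronic energy above the reactant at its lowest located minimum at ωB97M-V/def2-TZVP//B3LYP-D3(BJ)/ma-def2-SVP (with p functions on hydrogen) in a conductor-like polarizable continuum model of water. The blind forecast of 22.0 kcal/mol for the barrier in electronic energy above the reactant at its lowest located minimum at ωB97M-V/def2-TZVP//B3LYP-D3(BJ)/ma-def2-SVP (with p functions on hydrogen) in a conductor-like polarizable continuum model of water lies 1.0 kcal/mol over the calculated value and counts as a hit.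

Now to the second half of your question, the starting point. The path itself begins in a minimum of its own, and a count can begin there too. Taken from that end, the saddle point shows a barrier of 20.3 kcal/mol in electronic energy above the minimum at the reactant end of the path at ωB97M-V/def2-TZVP//B3LYP-D3(BJ)/ma-def2-SVP (with p functions on hydrogen) in a conductor-like polarizable continuum model of water. Both figures belong to one and the same saddle point.

The level of theory is the other thing we can vary, so let us keep the geometries and change the level alone. On the geometries optimised at B3LYP-D3(BJ)/ma-def2-SVP (with p functions on hydrogen), the saddle point's and those of the minima on both sides, the barrier in electronic energy above the reactant at its lowest located minimum in a conductor-like polarizable continuum model of water comes to 18.4 kcal/mol at B3LYP-D3(BJ)/ma-def2-SVP (with p functions on hydrogen), 20.6 kcal/mol at M06-2X/def2-TZVP, 20.0 kcal/mol at PBE0-D3(BJ)/def2-TZVP, 20.8 kcal/mol at ωB97X-D/def2-TZVP and 21.0 kcal/mol at ωB97M-V/def2-TZVP. Those are five readings of one saddle point on one set of geometries.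

Where does the step lead? The path ends with a -41.2 kcal/mol reaction energy in electronic energy between the minima at the two ends of the path at ωB97M-V/def2-TZVP//B3LYP-D3(BJ)/ma-def2-SVP (with p functions on hydrogen) in a conductor-like polarizable continuum model of water. The same two minima show a -43.2 kcal/mol reaction energy in electronic energy between the minima at the two ends of the path at B3LYP-D3(BJ)/ma-def2-SVP (with p functions on hydrogen) in a conductor-like polarizable continuum model of water. The separated species show a -37.2 kcal/mol reaction energy in electronic energy between the separate, relaxed molecules of the two sides at ωB97M-V/def2-TZVP//B3LYP-D3(BJ)/ma-def2-SVP (with p functions on hydrogen) in a conductor-like polarizable continuum model of water. For the overall energy change, the blind forecast of -36.0 kcal/mol for the reaction energy in electronic energy between the separate, relaxed molecules of the two sides at ωB97M-V/def2-TZVP//B3LYP-D3(BJ)/ma-def2-SVP (with p functions on hydrogen) in a conductor-like polarizable continuum model of water lies 1.2 kcal/mol over the calculated value and counts as a hit.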